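Let us begin with what sits on the reacting atoms as drawn. One partner is the same in all seven members: `CC(=O)/[CH:5]=[N+:3](/C)[O-:8]`. Its C5 carries a hydrogen and an acetyl group, N3 carries a methyl group and a formal positive charge, and O8 carries a formal negative charge. The other partner is a terminal alkyne, here `c1cncc(C[C:2]#[CH:6])c1`, in which C6 carries a hydrogen and C2 carries the side chain. We write the whole reaction out for this 3-pyridyl member: `CC(=O)/[CH:5]=[N+:3](/C)[O-:8].c1cncc(C[C:2]#[CH:6])c1>>CC(=O)[C@@H:5]1[N:3](C)[O:8][CH:6]=[C:2]1Cc1cccnc1`. Two bonds form, C5-C2 and O8-C6, and the reacting atoms make a ring of five atoms at the transition state. As drawn, C5-N3 drops to a single bond and C2-C6 drops to a double bond.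

Now, what changes from member to member? Only the alkyne. In each one a methylene group stands on C2, and the group that varies stands on that methylene. We can sort the members by what is bonded to the methylene. Three members put a ring there. Two of these are the pyridine rings of `C#CCc1cccnc1` and `C#CCc1ccccn1`. In the 2-pyridyl member the ring nitrogen is bonded to the ring carbon that carries the methylene, and in the 3-pyridyl member one ring carbon stands between them. The third is `C#CCC1OCCO1`, where the 1,3-dioxolan-2-yl ring joins the methylene through a carbon that bears two oxygens. One member, `C#CCOC(=O)OC`, has an oxygen directly on the methylene, and that oxygen leads to a carbonyl carbon with a methoxy group. The last three put a second methylene there. In `C#CCCC(=O)OC` it leads to the ester carbonyl carbon, in `C#CCCOC(C)=O` to the ester oxygen, and in `C#CCCCC` the chain holds carbon and hydrogen alone.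

What would one expect from these drawings alone? The forecaster reasoned that the acetyl group would make the dipole electron-poor. It reasoned that the barrier would depend mainly on how easily the alkyne gives up electron density. Anything pulling density out of the triple bond from the neighbouring carbon should raise the barrier. The forecaster judged that the plain chain of the propyl member would give the lowest barrier. It expected the two esters next because two saturated carbons should keep their pull weak. The forecaster expected that the (methoxycarbonyl)methyl member would lie just below the acetoxymethyl member because the oxygen would be closer to the triple bond in the latter. Above these it expected the two pyridyl members because an electron-poor ring on that carbon should withdraw more strongly. The forecaster argued that 2-pyridyl would stay below 3-pyridyl because its ring nitrogen might offer electrostatic stabilization near the positively polarized end of the dipole. The 1,3-dioxolan-2-yl member should come next because its carbon with two oxygens would act as an inductive drain. The methoxycarbonyloxy member should be highest because its carbonate oxygen would withdraw most strongly from the triple bond.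

Before we write down a number: the level is ωB97M-V/def2-TZVP//B3LYP-D3(BJ)/def2-SVP in the gas phase, the energies are given in electronic energy and a barrier is counted from the separated molecules, unless something else is named. Now the reaction energies, member by member. We begin with the pyridine rings, where the calculation gives a reaction energy for the 3-pyridyl member of -52.3 kcal/mol in electronic energy between the separate, relaxed molecules of the two sides at ωB97M-V/def2-TZVP//B3LYP-D3(BJ)/def2-SVP in the gas phase. With the ring nitrogen beside the carbon that bears the methylene, we have a reaction energy for the 2-pyridyl member of -50.3 kcal/mol in electronic energy between the separate, relaxed molecules of the two sides at ωB97M-V/def2-TZVP//B3LYP-D3(BJ)/def2-SVP in the gas phase. The ring with two oxygens brings a reaction energy for the 1,3-dioxolan-2-yl member of -51.2 kcal/mol in electronic energy between the separate, relaxed molecules of the two sides at ωB97M-V/def2-TZVP//B3LYP-D3(BJ)/def2-SVP in the gas phase. With an oxygen on the methylene, the board carries a reaction energy for the methoxycarbonyloxy member of -53.1 kcal/mol in electronic energy between the separate, relaxed molecules of the two sides at ωB97M-V/def2-TZVP//B3LYP-D3(BJ)/def2-SVP in the gas phase. Among the chains with a second methylene, we note a reaction energy for the (methoxycarbonyl)methyl member of -51.0 kcal/mol in electronic energy between the separate, relaxed molecules of the two sides at ωB97M-V/def2-TZVP//B3LYP-D3(BJ)/def2-SVP in the gas phase. Its neighbour with the ester oxygen comes in with a reaction energy for the acetoxymethyl member of -52.0 kcal/mol in electronic energy between the separate, relaxed molecules of the two sides at ωB97M-V/def2-TZVP//B3LYP-D3(BJ)/def2-SVP in the gas phase. The chain of carbon and hydrogen gives a reaction energy for the propyl member of -49.3 kcal/mol in electronic energy between the separate, relaxed molecules of the two sides at ωB97M-V/def2-TZVP//B3LYP-D3(BJ)/def2-SVP in the gas phase.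

With those seven values on the board, across the series the barrier in electronic energy above the separated molecules at ωB97M-V/def2-TZVP//B3LYP-D3(BJ)/def2-SVP in the gas phase goes up as the reaction energy in electronic energy between the separate, relaxed molecules of the two sides at ωB97M-V/def2-TZVP//B3LYP-D3(BJ)/def2-SVP in the gas phase goes up. We sketch it, and a line through the 7 members gives the barrier in electronic energy above the separated molecules at ωB97M-V/def2-TZVP//B3LYP-D3(BJ)/def2-SVP in the gas phase a slope of 0.8 kcal/mol per kcal/mol against the reaction energy in electronic energy between the separate, relaxed molecules of the two sides at ωB97M-V/def2-TZVP//B3LYP-D3(BJ)/def2-SVP in the gas phase, with r squared 0.86 and a scatter of 0.4 kcal/mol. We can test that line by holding one member back. Here a line against the reaction energy in electronic energy between the separate, relaxed molecules of the two sides at ωB97M-V/def2-TZVP//B3LYP-D3(BJ)/def2-SVP in the gas phase that was fitted without the propyl member puts the barrier in electronic energy above the separated molecules at ωB97M-V/def2-TZVP//B3LYP-D3(BJ)/def2-SVP in the gas phase of that member at 12.2 kcal/mol, which came out 0.1 kcal/mol too low.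

Now the seven barriers themselves. The blind forecast that the barriers would rise in the order the propyl member, the (methoxycarbonyl)methyl member, the acetoxymethyl member, the 2-pyridyl member, the 3-pyridyl member, the 1,3-dioxolan-2-yl member and the methoxycarbonyloxy member does not hold: in rising order of the barrier in electronic energy above the separated molecules at ωB97M-V/def2-TZVP//B3LYP-D3(BJ)/def2-SVP in the gas phase: the methoxycarbonyloxy member, 9.4 kcal/mol, and the 3-pyridyl member, 9.5 kcal/mol, and the acetoxymethyl member, 9.7 kcal/mol, and the (methoxycarbonyl)methyl member, 10.2 kcal/mol, about the same; the 1,3-dioxolan-2-yl member, 11.3 kcal/mol, and the 2-pyridyl member, 11.5 kcal/mol, and the propyl member, 12.3 kcal/mol, about the same. Across the board we have a range of 2.9 kcal/mol between the lowest and the highest value of the barrier in electronic energy above the separated molecules at ωB97M-V/def2-TZVP//B3LYP-D3(BJ)/def2-SVP in the gas phase in the series.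

Let us look next at the transition states. By bond order is meant the Wiberg bond order in the IAO basis, by charge the IAO charge, at B3LYP-D3(BJ)/def2-SVP. With that settled, the transition state is early in all seven members. Taking two members with quite different groups, the two forming bonds have made 33% of their change in bond order on average at the transition state of the methoxycarbonyloxy member, and the two forming bonds have made 33% of their change in bond order on average at the transition state of the propyl member. O8-C6 and C5-C2 are about equally far along at the transition state of the methoxycarbonyloxy member, and O8-C6 and C5-C2 are about equally far along at the transition state of the propyl member. How evenly do the two new bonds come in across the groups? We write down a synchronicity of 0.93 at the transition state of the acetoxymethyl member, a synchronicity of 0.97 at the transition state of the 2-pyridyl member and a synchronicity of 1.00 at the transition state of the methoxycarbonyloxy member. For O8-C6 the optimised structures have O8-C6 at 1.99 Å at the transition state of the (methoxycarbonyl)methyl member and O8-C6 at 2.04 Å at the transition state of the methoxycarbonyloxy member.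

Does the reaction energy go along with the barrier here?

Among the seven members, in every pair that differs in both, the lower barrier in electronic energy above the separated molecules at ωB97M-V/def2-TZVP//B3LYP-D3(BJ)/def2-SVP in the gas phase goes with the lower reaction energy between the separate, relaxed molecules of the two sides; in three further pairs the barrier differs though the reaction energy does not.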